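The bonds to be made in `Fc1c(F)c(F)c([C:3]#[N+:8][S-:2])c(F)c1F.C[C:9]#[C:7]C(F)(F)F>>C[c:9]1[s:2][n:8][c:3](-c2c(F)c(F)c(F)c(F)c2F)[c:7]1C(F)(F)F` are C3-C7 and S2-C9, and no bond is broken outright. The step drawn here, read from left to right, is a 1,3-dipolar cycloaddition of a nitrile sulfide to an alkyne. The first molecule is the nitrile sulfide. Its reacting chain runs through C3, N8 and S2: C3 is triply bonded to N8, N8 carries the formal positive charge, and S2, singly bonded to N8, carries the formal negative charge. S2 stands at the end of the chain and bears no further group. C3 bears a pentafluorophenyl group, a benzene ring with fluorine on each of the five carbons that are free of the chain. The second molecule is an unsymmetrical alkyne, with its triple bond between C7 and C9. C7 bears the trifluoromethyl group and C9 bears a methyl group, and neither alkyne carbon carries a hydrogen. The labels fix how the ends of the two molecules are paired in the step as drawn: the carbon end of the chain, C3, is joined to the alkyne carbon with the trifluoromethyl group, and the sulfur end, S2, is joined to the alkyne carbon with the methyl group. Two further bonds change their order, C3-N8 and C7-C9, each drawn as a triple bond in its reactant and as a ring bond in the product. New in the product is a five-membered ring of S2, N8, C3, C7 and C9, drawn with no formal charges, in which C3, C7 and C9 each bear their original group and S2 is bonded to N8 and C9.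
In this class two molecules meet at the saddle point; level, geometries and harmonic frequencies: B3LYP-D3(BJ)/def2-SVP, gas phase; both barriers count from the separated molecules. The energy that vibrations keep at absolute zero, the zero-point energy, differs between starting point and saddle point: that difference is added. In electronic energy 3.6 kcal/mol, with zero-point energy 4.3 kcal/mol: this reaction's correction comes to +0.7 kcal/mol. Over 337 counted reactions of the class: a median of +0.5 kcal/mol, +0.3 kcal/mol to +0.8 kcal/mol for four in five. For a further reaction of the class: its electronic barrier plus 0.5 kcal/mol, margin 0.3 kcal/mol: enough in at least four of five counted reactions. Here: 3.6 kcal/mol plus 0.5 kcal/mol makes 4.1 kcal/mol, against 4.3 kcal/mol computed: 0.2 kcal/mol apart, inside the margin.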